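The bonds that have to be made and broken stand in the labelled reaction `CS[C:5](=[S:1])[O:4][C:8]1([CH3:6])CCCC1>>CS[C:5]([SH:1])=[O:4].C1CC[C:8](=[CH2:6])C1`. As drawn, from left to right, this step is a Chugaev elimination. The reactant `CS[C:5](=[S:1])[O:4][C:8]1([CH3:6])CCCC1` is a xanthate ester of a tertiary alcohol. Its thiocarbonyl carbon, C5, carries a double bond to S1, a single bond to O4 and a methylsulfanyl group. O4 links C5 to C8, a carbon of a five-membered carbocycle. The four neighbours of C8 are O4, two ring methylene carbons and the methyl carbon C6, so C8 bears no hydrogen. C6 bears three hydrogens, and H6 is the one among them that moves. S1 is terminal and is bonded to C5 alone. Through the drawn bonds, a chain runs from S1 by way of C5, O4, C8 and C6 to H6.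

One bond has to be made: H6-S1 forms, and this new bond joins the two ends of that chain. Two bonds have to be broken: H6-C6 breaks, and C8-O4 breaks. Three further bonds change in the same step. C6-C8 rises to a double bond, O4-C5 rises to a double bond, and C5-S1 drops to a single bond. At the saddle point, the reacting atoms S1, H6, C6, C8, O4 and C5 form a ring of six atoms. The methyl group on sulfur and the ring methylene groups carry no labels, and none of their bonds changes.

The step yields two molecules. In `CS[C:5](=[O:4])[SH:1]`, the new features are the H6-S1 bond and the double bond from C5 to O4, and the methylsulfanyl group stays on C5. In `[CH2:6]=[C:8]1CCCC1`, methylenecyclopentane, the new feature is the double bond from C8 to C6, which makes C6 a methylene end with two hydrogens on the five-membered carbocycle.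

Both barriers count from the reactant at its lowest located minimum, at B3LYP-D3(BJ)/def2-SVP, with geometries and harmonic frequencies of that level, as an ideal gas at 298.15 K and 1 atm; in this class one molecule passes through the saddle point. The Gibbs free energy of activation is the electronic barrier plus the changes in zero-point energy and thermal enthalpy, plus the entropy term, which is minus the temperature times the change in entropy. This reaction's barrier: 28.7 kcal/mol in electronic energy, 24.8 kcal/mol in free energy; the correction is -3.9 kcal/mol. The entropy term alone comes to -0.2 kcal/mol: a single molecule keeps its translation and nearly all its rotation on the way to the saddle point. Over 109 counted reactions of the class: a median of -4.8 kcal/mol, -5.9 kcal/mol to -3.2 kcal/mol for four in five; here it lies inside that range. A margin of 1.6 kcal/mol around the electronic barrier less 4.8 kcal/mol took in at least four in five of these reactions: keep it for a further reaction. For this reaction the median correction gives 23.9 kcal/mol, the computed barrier 24.8 kcal/mol: a gap of 0.9 kcal/mol, inside the margin.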